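How far off was a forecast of this reaction that was made from the structures alone?

Let us begin with what the forecaster could see, and what it could not. It had the drawing, the bonds that change, the level and the medium; it had no number from the calculation. The reaction as drawn is `[CH2:3]=[N+:6]=[N-:9].FC(F)[C:4]#[CH:2]>>FC(F)[C:4]1=[CH:2][CH2:3][N:6]=[N:9]1`. As drawn, from left to right, this step is a 1,3-dipolar cycloaddition of a diazo compound to an alkyne. Partner A is `[CH2:3]=[N+:6]=[N-:9]`, which bears C3, N6 and N9, and partner B is `[CH:2]#[C:4]C(F)F`, which bears C2 and C4.

Read the drawing with me. C3 is the carbon end of partner A and N9 is its nitrogen end, with N6 standing between them. Partner B has a triple bond between C2 and C4, and C4 bears the difluoromethyl group. C3-C2 and N9-C4 form, C3-N6 drops to a single bond, and a five-membered ring closes, with C2 and C4 joined by a double bond.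

The forecaster reasoned that the difluoromethyl group should make the alkyne electron-poor. It reasoned that C2 would then be the better site for attack by the nucleophilic C3, and that C4 would be matched with the electrophilic N9. The forecaster expected C3-C2 to run ahead of N9-C4 and to be noticeably shorter at the transition state. The forecaster argued that an electron-poor alkyne should ease the addition. It thought that bending both partners would still cost a fair amount. The forecaster pictured long forming bonds in a ring clearly taking shape. It concluded that the transition state would be central.

Now to the calculation, one item at a time. The path runs in one stage. At the saddle point the optimised structure has C3-C2 at 2.22 Å at the transition state. The forecast of 2.20 Å for C3-C2 proved 0.02 Å too short, which counts as a hit. The ring's other new bond comes in with N9-C4 at 2.40 Å: the forecast of 2.50 Å for N9-C4 proved 0.10 Å too long, which counts as a hit. The closed ring has C3-C2 at 1.49 Å at the product end of the path and N9-C4 at 1.43 Å.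

How far have the bonds come at the saddle point? To answer that, by bond order is meant the Wiberg bond order in the IAO basis, by charge the IAO charge, at B3LYP-D3(BJ)/def2-SVP. The two new bonds show C3-C2 with a bond order of 0.32 at the transition state and N9-C4 with a bond order of 0.21. The multiple bonds of the two partners stand with C3-N6 with a bond order of 1.33, C2-C4 with a bond order of 2.58 and N6-N9 with a bond order of 2.32. C3-C2 has made 30% of its change in bond order, and N9-C4 has made 19% of its change in bond order. On average the two forming bonds stand at 25% of their change in bond order; the blind forecast that the transition state would be central does not hold: the transition state is early.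

Next comes the energy of this structure. Unless the sentence names something else, read every energy as electronic energy at ωB97M-V/def2-TZVP on geometries from B3LYP-D3(BJ)/def2-SVP in the gas phase and every barrier as measured from the complex of the two partners. Reshaping the partners has its price: the electronic distortion energy of partner A at B3LYP-D3(BJ)/def2-SVP in the gas phase, 14.4 kcal/mol, is larger than that of partner B, 8.4 kcal/mol. Against that price the calculation sets an electronic interaction energy of -13.1 kcal/mol between the two distorted partners at the transition state at B3LYP-D3(BJ)/def2-SVP in the gas phase. Charge moves at this point too: partner A has given up 0.14 e of charge at the transition state, and partner B has taken up 0.14 e of charge at the transition state. On the orbitals of the partners, the gap from the HOMO of partner A to the LUMO of partner B at B3LYP-D3(BJ)/def2-SVP, 6.0 eV, is smaller than the gap from the HOMO of partner B to the LUMO of partner A at B3LYP-D3(BJ)/def2-SVP, 7.1 eV. The path as a whole comes to a reaction energy of -57.7 kcal/mol between the minima at the two ends of the path, in electronic energy at ωB97M-V/def2-TZVP//B3LYP-D3(BJ)/def2-SVP in the gas phase.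

Now the climb itself. On the geometries optimised at B3LYP-D3(BJ)/def2-SVP, the saddle point's and those of the minima on both sides, the barrier in electronic energy above the complex of the two partners in the gas phase comes to 13.6 kcal/mol at B3LYP-D3(BJ)/def2-SVP, 13.6 kcal/mol at B3LYP/6-31G(d), 14.6 kcal/mol at M06-2X/6-31G(d), 12.8 kcal/mol at PBE0-D3(BJ)/def2-TZVP and 15.8 kcal/mol at ωB97M-V/def2-TZVP. The blind forecast of 15.0 kcal/mol for the barrier in electronic energy above the complex of the two partners at ωB97M-V/def2-TZVP//B3LYP-D3(BJ)/def2-SVP in the gas phase proved 0.8 kcal/mol too low, which counts as a hit.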